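Student: What would someone expect for the transition state of `C[CH2:3][CH2:2][O:4][CH:7]=[O:1]>>C[CH:3]=[CH2:2].[OH:1][CH:7]=[O:4]` from the structures alone, and how high does the barrier come out?

Tutor: The forecaster thought at once of a thermal elimination running through a ring of six atoms. It pictured the carbonyl oxygen O1 reaching back for H3 on C3 while the alkyl carbon-oxygen bond gives way. Let me lay out the drawn structures so that you can follow this. The reactant is `C[CH2:3][CH2:2][O:4][CH:7]=[O:1]`. The products are `C[CH:3]=[CH2:2]` and `[OH:1][CH:7]=[O:4]`. O1-H3 forms. C3-H3 breaks, and C2-O4 breaks. The six reacting atoms are O1, C7, O4, C2, C3 and H3, and they close the ring.

Now the reasoning toward the guesses. The forecaster reasoned that the barrier should be large because three bonds change at once and the leaving carbon-oxygen bond is strong. It thought that the ring of six would be comfortable but would have to pucker to bring O1 near H3. For the hydrogen, the forecaster expected a transfer roughly at its midpoint. It guessed that H3 would lie slightly closer to the oxygen because the oxygen-hydrogen bond of the product is the shorter one. The forecaster judged that bond breaking would be clearly begun with the hydrogen still in flight, so the saddle point should stand in the middle of the path.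

Then comes the calculation. At the saddle point the geometry shows 1.33 Å for O1-H3 and 1.31 Å for C3-H3 and 2.02 Å for C2-O4 at the transition state. For reference, the path starts with C3-H3 at 1.10 Å at the reactant end of the path and C2-O4 at 1.44 Å, and it ends with O1-H3 at 0.98 Å at the product end of the path. The saddle point has a single imaginary frequency of 1357i cm-1. In that mode O1-H3 makes up 50% of the stretching of the three forming and breaking bonds in the imaginary mode, and C3-H3 makes up 48% of the stretching of the three forming and breaking bonds in the imaginary mode.

How far have the bonds changed there? A word on terms: by bond order is meant the Wiberg bond order in the IAO basis, by charge the IAO charge, at B3LYP-D3(BJ)/def2-SVP. With that settled, the three forming and breaking bonds have made 53% of their change in bond order on average at the transition state. The calculation also gives a synchronicity of 0.92 at the transition state, and along the path the bonds change in one stage.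

Now we need the height of the climb. A convention comes with it: energies are given in electronic energy at ωB97M-V/def2-TZVP//B3LYP-D3(BJ)/def2-SVP in the gas phase, unless something else is named, and a barrier is counted from the minimum at the reactant end of the path. The calculation gives a barrier of 53.7 kcal/mol in electronic energy above the minimum at the reactant end of the path at ωB97M-V/def2-TZVP//B3LYP-D3(BJ)/def2-SVP in the gas phase. For the whole step it gives a reaction energy of 11.6 kcal/mol in electronic energy between the minima at the two ends of the path at ωB97M-V/def2-TZVP//B3LYP-D3(BJ)/def2-SVP in the gas phase.

That leaves the guesses, taken one at a time. On the height of the climb, the blind forecast of 47.0 kcal/mol for the barrier in electronic energy above the minimum at the reactant end of the path at ωB97M-V/def2-TZVP//B3LYP-D3(BJ)/def2-SVP in the gas phase came out 6.7 kcal/mol too low. On the new bond to hydrogen, the blind forecast of 1.25 Å for O1-H3 at the transition state came out 0.08 Å too short, which counts as a hit. On the old bond to hydrogen, the forecast of 1.37 Å for C3-H3 came out 0.06 Å too long, which counts as a hit. On the place of the saddle point, the blind forecast that the transition state would be central holds: the saddle point is central.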